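Which bonds change in `CC(C)C[C:2]1=[C:7](C)[CH2:5][C:1](=[O:8])[CH2:9]1>>CC(C)C[C:2]([C:7](C)=[CH2:5])=[CH2:9].[C-:1]#[O+:8]`, and how high is the barrier of this step?

C9-C1 and C5-C1 are the two bonds that must break, and no bond forms between atoms that were apart. Both of them end at C1, the carbonyl carbon, so the carbonyl group leaves the ring whole. The reactant `C[C:7]1=[C:2](CC(C)C)[CH2:9][C:1](=[O:8])[CH2:5]1` is a five-membered ring of C1, C9, C2, C7 and C5. C1 carries O8 as a ketone, C9 and C5 are the ring methylene groups on either side of it, and C2 and C7 are joined by the ring's double bond. C2 bears an isobutyl group and C7 bears a methyl group.

Now count the bonds at each atom. At C9 the break of C9-C1 is made good by C9-C2, which rises to a double bond. At C5 the break of C5-C1 is made good by C7-C5, which rises to a double bond. C2-C7, the ring's double bond, drops to a single bond. The product `[CH2:5]=[C:7](C)[C:2](=[CH2:9])CC(C)C` is an open-chain diene: C9 and C5 are its two methylene ends, C2 and C7 are its inner carbons, and the isobutyl group and the methyl group stay where they were. C1 and O8 leave as carbon monoxide, `[C-:1]#[O+:8]`, and C1-O8 goes from the double bond of the ketone to a triple bond, drawn with a formal negative charge on C1 and a formal positive charge on O8. One molecule becomes two. What remains to be answered is the height of the saddle point between them.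

No structure was relaxed in a solvent: each number there rests on single points at the gas-phase geometries and is set against the gas phase; energies are electronic, at B3LYP-D3(BJ)/def2-SVP, the barrier counted from the minimum at the reactant end of the path; 0.5 kcal/mol or less counts as about the same. For the departure of C1 and O8 from the ring, the calculation finds a barrier of 56.6 kcal/mol in the gas phase. The minimum at the reactant end of this path is the ring with C1 bonded to both C9 and C5. Acetonitrile raises the barrier by 2.3 kcal/mol in the conductor-like model and raises it by 4.2 kcal/mol in SMD. Toluene raises the barrier by 1.3 kcal/mol in the conductor-like model and raises it by 3.4 kcal/mol in SMD. Acetonitrile leaves the barrier 1.0 kcal/mol above where toluene leaves it, both in the conductor-like model. By charge is meant the IAO charge. The labelled atoms are the ring carbons C1, C2, C5, C7 and C9 and the carbonyl oxygen O8, and at them C9-C1 and C5-C1 break, C9-C2 and C7-C5 rise to double bonds, C2-C7 drops to a single bond and C1-O8 goes from a double bond to a triple bond. Signs aside, the labelled atoms bear 0.40 e less charge at the transition state than at the reactant end of the path. In every 100 steps computed alike whose labelled atoms bear over 0.10 e less charge, signs aside, at the transition state, acetonitrile in the conductor-like model lowers the barrier in 31, raises it in 34 and leaves it about the same in 35: this step belongs to the 34 with the higher barrier; in SMD acetonitrile raises this step's barrier.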